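What becomes of this ring when it splits, bond by bond, and what does the split into two molecules do to the figures for the step?

Take the groups at the reacting atoms from the drawing, `CC(=O)[C:6]1=[CH:8][CH2:2][C:5](=O)[O:7][CH2:3]1>>CC(=O)[C:6]([CH:8]=[CH2:2])=[CH2:3].O=[C:5]=[O:7]`: an acetyl group sits on C6, right next to C3, and C5 is the carbonyl carbon of an ester group whose ring oxygen, O7, is bonded to C3. C2 and C3 are methylene carbons, and C8 carries one hydrogen. The step drawn here, read from left to right, is a retro-hetero-Diels-Alder loss of carbon dioxide from a 3,6-dihydro-2-pyranone to a diene.

The left side is a single molecule, `CC(=O)[C:6]1=[CH:8][CH2:2][C:5](=O)[O:7][CH2:3]1`, a six-membered ring with one oxygen atom in it. The right side is two molecules: the open-chain diene `[CH2:2]=[CH:8][C:6](=[CH2:3])C(C)=O` and carbon dioxide, `O=[C:5]=[O:7]`. Two ring bonds break, C2-C5 and C3-O7. No new bond joins two atoms that stand apart on the left side. C5 and O7 leave the ring as part of carbon dioxide, and there O7-C5 rises to a double bond. In the diene, C2-C8 rises to a double bond and C6-C3 rises to a double bond, while C8-C6 drops to a single bond. C2 and C3 are the two methylene ends of the diene, and C6, an inner carbon of that chain, is the one bearing the acetyl group.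

Geometries, harmonic frequencies and energies are all computed at B3LYP-D3(BJ)/def2-SVP in the gas phase; throughout this class one molecule becomes two; a reaction energy here is the product side's energy less the reactant side's, taken between the separate, relaxed molecules of the two sides; each species counts as an ideal gas at 1 atm, 298.15 K. The electronic reaction energy of this step, 6.0 kcal/mol, becomes -8.1 kcal/mol in free energy: the correction amounts to -14.1 kcal/mol. -11.7 kcal/mol is the entropy term by itself: splitting one molecule into two trades vibration for translation and rotation; the rest of the correction, -2.4 kcal/mol, is zero-point energy and thermal enthalpy. For the 8,144 computed steps of whatever class in which one molecule becomes two, the largest with 24 non-hydrogen atoms, -15.1 kcal/mol is the median correction, and from -17.1 kcal/mol to -13.3 kcal/mol lie four in five; for a similar step of a class not counted here: take 15.1 kcal/mol off its electronic reaction energy; margin 2.0 kcal/mol. That margin comes from the steps counted, most of which lose a small molecule, and does not hold for every class: many steps that split a molecule take off about 18 kcal/mol. -14.5 kcal/mol is the median correction of 492 counted steps of this one class; four in five of them lie from -15.2 kcal/mol to -13.7 kcal/mol; this step lies inside that range. On a further step of the class the estimate of the reaction energy in free energy is its electronic reaction energy less 14.5 kcal/mol, give or take 0.8 kcal/mol (how far that range reaches from its median); such a margin covers the correction alone and says nothing of how accurate either reaction energy is. On this step the coarser rule gives -9.1 kcal/mol against -8.1 kcal/mol computed: 1.0 kcal/mol apart, inside the coarser rule's margin of 2.0 kcal/mol. By the class's rule the estimate is 6.0 kcal/mol less 14.5 kcal/mol, or -8.5 kcal/mol: a gap of 0.4 kcal/mol to the computed -8.1 kcal/mol, inside that rule's margin of 0.8 kcal/mol; here the class's rule comes nearer.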